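`C/[N+:5]([CH2-:9])=[CH:8]/[C:2](C)=O.C/[CH:6]=[CH:7]/OC(F)(F)F`

Both reactions use the same alkene, `C/[CH:6]=[CH:7]/OC(F)(F)F`, with a methyl group on C6 and a trifluoromethoxy group on C7. Both also use the same three-atom chain in the other molecule: C9 is a methylene end drawn with a formal negative charge, and N5 carries a methyl group and a formal positive charge and is joined to C8 by a double bond.

The acetyl member is drawn as `C/[N+:5]([CH2-:9])=[CH:8]/[C:2](C)=O.C/[CH:6]=[CH:7]/OC(F)(F)F>>C[N:5]1[CH2:9][C@@H:7](OC(F)(F)F)[C@H:6](C)[C@H:8]1[C:2](C)=O`, the vinyl member as `C=C/[CH:8]=[N+:5](/C)[CH2-:9].C/[CH:6]=[CH:7]/OC(F)(F)F>>C=C[C@@H:8]1[N:5](C)[CH2:9][C@H:7](OC(F)(F)F)[C@H:6]1C`. Two bonds form, C8-C6 and C9-C7, and a five-membered ring closes.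

What has been changed? One group: C8 carries an acetyl group in one member and a vinyl group in the other. C8 gains a bond in this step, and the change sits directly on that reacting atom. What does it do to the barrier, to the charges on the reacting atoms, and to the energy at the end of the step?

The barrier comes first. The setting, unless another is named: electronic energy, ωB97M-V/def2-TZVP//B3LYP-D3(BJ)/def2-SVP, the gas phase, with a barrier measured from the separated molecules. In the calculation, going from the vinyl member to the acetyl member raises the barrier in electronic energy above the separated molecules at ωB97M-V/def2-TZVP//B3LYP-D3(BJ)/def2-SVP in the gas phase by 6.1 kcal/mol, from 2.3 kcal/mol to 8.4 kcal/mol. For the same pair, the barrier in electronic energy above the separated molecules at B3LYP-D3(BJ)/def2-SVP in the gas phase for the vinyl member, -0.1 kcal/mol, is lower than that for the acetyl member, 4.5 kcal/mol.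

What do the two transition states look like? The acetyl member has an endo, s-cis transition state, and the vinyl member an endo one. Endo and exo go by the alkene's methyl group here, and not by its ether group. Charges are IAO charges and bond orders are Wiberg bond orders in the IAO basis, at B3LYP-D3(BJ)/def2-SVP. Computed for both, the transition state is early in both members, and the two members are about the same in the mean share of their change in bond order that the two forming bonds have made and the charge on C7, all at the transition state.

The varied group stands on C8, and the bond to ask about now is C8-C6. What charge does C8 carry as this bond forms? The calculation finds that the charge on C8 at the transition state of the acetyl member, -0.19 e, is more negative than that at the transition state of the vinyl member, -0.12 e. At the other end of the bond, the optimised structures show a charge of -0.15 e on C6 at the transition state of the acetyl member and a charge of -0.17 e on C6 at the transition state of the vinyl member.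

And at the methylene end, where C9-C7 forms? Here the charge on C9 at the transition state of the acetyl member, -0.20 e, is more positive than that at the transition state of the vinyl member, -0.26 e.

How evenly do the two new bonds develop? For this measure, the synchronicity at the transition state of the acetyl member, 0.84, is smaller than that at the transition state of the vinyl member, 0.90.

Where does each step end? Once the ring has closed, the reaction energy in electronic energy between the separate, relaxed molecules of the two sides at ωB97M-V/def2-TZVP//B3LYP-D3(BJ)/def2-SVP in the gas phase for the vinyl member, -71.1 kcal/mol, is lower than that for the acetyl member, -58.9 kcal/mol.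

Does the charge on C9 at the transition state go along with the barrier here?

In this pair the lower barrier in electronic energy above the separated molecules at ωB97M-V/def2-TZVP//B3LYP-D3(BJ)/def2-SVP in the gas phase goes with the more negative charge on C9 at the transition state.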